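Which bonds change in the step `N#CC[N:6]=[N+:3]=[N-:4].C/[CH:2]=[CH:7]/C#N>>C[C@@H:2]1[N:6](CC#N)[N:3]=[N:4][C@H:7]1C#N`, and how high is its barrier?

Two bonds have to be made, N6-C2 and N4-C7, and two drop to single bonds, N6-N3 and C2-C7. Nothing breaks outright: every atom of the two reactants ends up in the one product, so this is a cycloaddition.

Take the partners in turn. The azide `N#CC[N:6]=[N+:3]=[N-:4]` is a chain of three nitrogens, N6, N3 and N4, with a cyanomethyl group on N6, a formal positive charge on N3 and a formal negative charge on N4. The alkene `C/[CH:2]=[CH:7]/C#N` carries a methyl group on C2 and a cyano group on C7, trans across the C2-C7 double bond, with one hydrogen on each of these two carbons.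

The labels fix how the ends meet. N6, the azide end with the cyanomethyl group, bonds to C2, the carbon with the methyl group. N4, the bare azide end, bonds to C7, the carbon with the cyano group. At the saddle point the reacting atoms form a ring of five atoms, running C2, N6, N3, N4, C7 and back to C2.

In the product `C[C@@H:2]1[N:6](CC#N)[N:3]=[N:4][C@H:7]1C#N` these atoms stand in a closed ring. N3 is doubly bonded to N4, N6 is singly bonded to N3 and keeps its cyanomethyl group, and both formal charges are gone. C2 and C7 are now joined by a single bond, and each of them is a stereocentre. N6-C2 and N4-C7 form in the same step, which leads from the two reactants to the product through one saddle point.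

No structure was relaxed in a solvent: each number there rests on single points at the gas-phase geometries and is set against the gas phase; energies are electronic, at B3LYP-D3(BJ)/def2-SVP, the barrier counted from the complex of the two partners; 0.5 kcal/mol or less counts as about the same. For this saddle point the calculation gives a barrier of 19.1 kcal/mol in the gas phase. In acetonitrile the conductor-like model lowers the barrier by 1.2 kcal/mol and SMD lowers it by 1.7 kcal/mol. In toluene the conductor-like model lowers the barrier by 0.5 kcal/mol and SMD lowers it by 0.9 kcal/mol: the first counts as about the same as in the gas phase. Of the two solvents in the conductor-like model, acetonitrile gives the lower barrier, by 0.7 kcal/mol. The methyl group on C2 and the cyano group on C7 stay intact through the step. Charges are IAO charges. The labelled atoms are, as drawn, the three azide nitrogens N6, N3 and N4 and the two alkene carbons C2 and C7; at them N6-C2 and N4-C7 form, and N6-N3 and C2-C7 drop to single bonds. At the transition state the labelled atoms bear 0.27 e less charge, signs aside, than at the reactant end of the path. Take 100 steps computed alike whose labelled atoms bear over 0.10 e less charge, signs aside, at the transition state: acetonitrile in the conductor-like model lowers the barrier in 31 of them, leaves it about the same in 36 and raises it in 33; this step is among the 31 with the lower barrier; in SMD acetonitrile lowers this step's barrier.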